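The forecaster could see the two drawn structures, the list of bonds that change, and the method and medium to be used. It could see no number from the calculation. The reaction is `C=[C:3]([C:6](N)=O)/[C:7](C)=[CH:2]/C>>C=[C:3]=[C:7](C)[C@H:2](C)[C:6](N)=O`.

Read off the drawings, the amide carbon C6 is bonded to C3 in the reactant `C=[C:3]([C:6](N)=O)/[C:7](C)=[CH:2]/C` and to C2 in the product `C=[C:3]=[C:7](C)[C@H:2](C)[C:6](N)=O`. The bond C6-C2 forms and the bond C6-C3 breaks. C3, C7 and C2 make up a chain of three carbons, and with C6 they give a ring of four reacting atoms at the transition state. In the reactant C3 carries a terminal methylene group through a double bond. In the product C3 is double-bonded on both sides, to that methylene carbon and to C7, and C7-C2 has dropped from a double bond to a single bond. C2 carries a hydrogen, a methyl group and the amide group in the product.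

The forecaster pictured a shift in which the migrating carbon would bridge C3 and C2 at the transition state. It reasoned that the group would be only weakly bound to either carbon, so both partial bonds should be long and alike in length. The forecaster expected the breaking bond to be slightly the longer of the two, since it thought the product to be the less stable side. With two partial bonds so alike, the forecaster judged that the transition state would be central. On the energy, the forecaster argued that the amide carbonyl could take up some electron density and so should help somewhat. It also reasoned that the reactant would give up the conjugation of its diene with the carbonyl, and that a shift through such a bridged arrangement should demand a high barrier.

Now the geometry. The calculation gives lengths of 2.00 Å for C6-C2 and 1.96 Å for C6-C3 at the transition state. For what follows on bond orders, the charges are IAO charges and the bond orders are of Wiberg's kind, in the IAO basis, at B3LYP-D3(BJ)/def2-SVP on the data set's geometries. At the saddle point the calculation gives C6-C2 with a bond order of 0.41 at the transition state and C6-C3 with a bond order of 0.43. The two bonds of the carbon chain come out as C3-C7 with a bond order of 1.23 and C7-C2 with a bond order of 1.23. On how far each of the two bonds to C6 has changed: C6-C2 stands at 44% of its change in bond order, and C6-C3 stands at 55% of its change in bond order. The calculation also gives an average: on average the two forming and breaking bonds stand at 49% of their change in bond order.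

Next the energies, and a word on convention: barriers are counted from the reactant as the data set optimised it on its own; unless something else is named they are given in electronic energy, in the gas phase, at B3LYP-D3/TZVP. The energies are the RGD1 data set's own, at B3LYP-D3/TZVP; the set assigned the saddle point to this reaction with a trained classifier and reports no path followed from it at a DFT level; bond orders and charges are ours, at B3LYP-D3(BJ)/def2-SVP on the data set's geometries. For the forward direction the calculation gives a barrier of 88.6 kcal/mol in electronic energy at B3LYP-D3/TZVP in the gas phase (above the reactant as the data set optimised it on its own). Between the two sides it gives a 10.1 kcal/mol reaction energy in electronic energy at B3LYP-D3/TZVP in the gas phase (between the molecules of the two sides, each as the data set optimised it on its own). For the way back it gives a reverse barrier of 78.4 kcal/mol in electronic energy at B3LYP-D3/TZVP in the gas phase (above the product as the data set optimised it on its own).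

That leaves the verdicts, item by item. On the forming bond: the blind forecast of 2.15 Å for C6-C2 at the transition state was 0.15 Å too long, which counts as a hit. On the breaking bond: the forecast of 2.20 Å for C6-C3 was 0.24 Å too long. On the position of the transition state: the blind forecast that the transition state would be central holds: the saddle point is central. On the barrier: the blind forecast of 52.0 kcal/mol for the barrier in electronic energy at B3LYP-D3/TZVP in the gas phase (above the reactant as the data set optimised it on its own) was 36.6 kcal/mol too low.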